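Let us put the step on the board, `c1coc(/[CH:2]=[CH:7]/[CH:1]=[CH2:9])c1.FC[CH:3]=[O:8]>>FC[C@@H:3]1[C@H:2](c2ccco2)[CH:7]=[CH:1][CH2:9][O:8]1`, and begin with the bonds. C2-C3 has to form and C9-O8 has to form. On the aldehyde side, C3-O8 drops to a single bond. Along the chain, C2-C7 drops to a single bond, C1-C9 drops to a single bond, and C7-C1 rises to a double bond. The furan ring stays on C2 and the fluoromethyl group stays on C3.

As drawn, from left to right, this step is a hetero-Diels-Alder reaction of a diene with a heterodienophile.

The transition state is endo, and at the saddle point the reacting atoms form a ring of six atoms. That saddle point and the minima on both sides were optimised at B3LYP-D3(BJ)/def2-SVP in gas phase. Every other level we write up is a single point on those geometries. How high is the barrier where the geometries were found? What does each of the other levels give? And how far does each stand from the first value?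

We need a convention for the board: unless something else is named, an energy here is an electronic energy at B3LYP-D3(BJ)/def2-SVP in the gas phase and a barrier is counted from the separated molecules. For our starting value, the calculation gives a barrier that comes to 19.2 kcal/mol above the separated molecules, in electronic energy at B3LYP-D3(BJ)/def2-SVP in the gas phase.

Now we stay with one functional and change the basis set. One single point gives a barrier that comes to 18.8 kcal/mol above the separated molecules, in electronic energy at B3LYP-D3(BJ)/6-31G(d)//B3LYP-D3(BJ)/def2-SVP in the gas phase. Another gives a barrier that comes to 24.5 kcal/mol above the separated molecules, in electronic energy at B3LYP-D3(BJ)/def2-TZVP//B3LYP-D3(BJ)/def2-SVP in the gas phase. Then we change functional and basis set alike. The third single point gives a barrier that comes to 20.0 kcal/mol above the separated molecules, in electronic energy at M06-2X/6-31G(d)//B3LYP-D3(BJ)/def2-SVP in the gas phase. The fourth gives a barrier that comes to 25.4 kcal/mol above the separated molecules, in electronic energy at ωB97X-D/6-311+G(d,p)//B3LYP-D3(BJ)/def2-SVP in the gas phase.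

What about the two ends of the step? We begin where the geometries were found, with a -22.4 kcal/mol reaction energy between the separate, relaxed molecules of the two sides, in electronic energy at B3LYP-D3(BJ)/def2-SVP in the gas phase. Beside it we write a -22.1 kcal/mol reaction energy between the separate, relaxed molecules of the two sides, in electronic energy at B3LYP-D3(BJ)/6-31G(d)//B3LYP-D3(BJ)/def2-SVP in the gas phase. Then comes a -14.5 kcal/mol reaction energy between the separate, relaxed molecules of the two sides, in electronic energy at B3LYP-D3(BJ)/def2-TZVP//B3LYP-D3(BJ)/def2-SVP in the gas phase. The next entry is a -30.6 kcal/mol reaction energy between the separate, relaxed molecules of the two sides, in electronic energy at M06-2X/6-31G(d)//B3LYP-D3(BJ)/def2-SVP in the gas phase. The calculation closes the column with a -23.8 kcal/mol reaction energy between the separate, relaxed molecules of the two sides, in electronic energy at ωB97X-D/6-311+G(d,p)//B3LYP-D3(BJ)/def2-SVP in the gas phase.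

Now back to the barriers, for the shifts, taken in the same order. For the first single point, in electronic energy in the gas phase, the change from B3LYP-D3(BJ)/def2-SVP to B3LYP-D3(BJ)/6-31G(d)//B3LYP-D3(BJ)/def2-SVP moves the barrier, counted from the separated molecules, by 0.4 kcal/mol: the two values count as about the same. For the second, in electronic energy in the gas phase, the change from B3LYP-D3(BJ)/def2-SVP to B3LYP-D3(BJ)/def2-TZVP//B3LYP-D3(BJ)/def2-SVP raises the barrier, counted from the separated molecules, by 5.3 kcal/mol. Turning to the third, in electronic energy in the gas phase, the change from B3LYP-D3(BJ)/def2-SVP to M06-2X/6-31G(d)//B3LYP-D3(BJ)/def2-SVP moves the barrier, counted from the separated molecules, by 0.8 kcal/mol: the two values count as about the same. And for the fourth, in electronic energy in the gas phase, the change from B3LYP-D3(BJ)/def2-SVP to ωB97X-D/6-311+G(d,p)//B3LYP-D3(BJ)/def2-SVP raises the barrier, counted from the separated molecules, by 6.2 kcal/mol.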